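Start with me at the reactant end of the path, where every atom is bonded as drawn. Here is the step, with labels on the reacting atoms: `FC(F)[N+:5]([B-:4](F)(F)[CH2:9][CH:1]=[CH2:7])=[CH2:2]>>FC(F)[N:5]([B:4](F)F)[CH2:2][CH2:7][CH:1]=[CH2:9]`. As drawn, from left to right, this step is a transfer of the allyl group from boron to the imine carbon within the adduct of an allylborane with an imine, over a ring of six, giving an aminoborane.

Read the left side with me, atom by atom. B4 carries two fluorines, and it carries the allyl chain through C9. From C9 you walk to C1, and C1 is joined to C7 by a double bond. C7 is the methylene end of the chain. B4 is also bonded to N5. N5 bears the difluoromethyl group and a double bond to C2, and C2 is a methylene end too. You will see a formal plus on N5 and a formal minus on B4.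

Now read the right side. C7 and C2 are bonded to each other there, so C7-C2 is a new bond. C9 has parted from boron, so C9-B4 breaks. Walk along the chain and you find that C1-C9 rises to a double bond, while C7-C1 drops to a single bond. N5-C2 drops to a single bond as well. The formal charges are gone from the drawing: B4 has two fluorines and N5 as its partners, and N5 has B4, C2 and the difluoromethyl group. Trace the loop yourself: C2, N5, B4, C9, C1, C7, and back to C2 through the new bond. That makes six atoms.

Two agreements for what comes next. Here the level is B3LYP-D3(BJ)/def2-SVP in the gas phase, energies are told in electronic energy and a barrier is measured from the minimum at the reactant end of the path, save where something else is named. The path computed for this step runs through the boat saddle point. For the bonds, the bond orders are of Wiberg's kind, in the IAO basis.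

Now put your finger on C7-C2 and on C9-B4, and keep it there. 25% of the way along the stretch of the path in which the bonds change, the electronic energy at B3LYP-D3(BJ)/def2-SVP in the gas phase lies 3.4 kcal/mol above the minimum at the reactant end of the path; C7-C2 measures 2.51 Å (bond order 0.17), C9-B4 measures 1.69 Å (0.77).

Where does the transition state lie? The transition state is reached at 43% of the stretch of the path in which the bonds change. How high does it stand? The calculation gives a barrier of 5.0 kcal/mol in electronic energy above the minimum at the reactant end of the path at B3LYP-D3(BJ)/def2-SVP in the gas phase, and beside it stands a barrier of 8.8 kcal/mol in electronic energy above the minimum at the reactant end of the path at ωB97M-V/def2-TZVP//B3LYP-D3(BJ)/def2-SVP in the gas phase.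

Is that transition state early or late? Early or late is judged here by the bond orders: on average the two forming and breaking bonds have come 32% of their way at the transition state (early under 40%, late over 60%), which makes it early; the place on the way, in per cent of the stretch, is a second measure. Along the path the bonds change in one stage.

Now pass the saddle point and look once more at C7-C2 and C9-B4. 97% of the way along the stretch of the path in which the bonds change, the electronic energy at B3LYP-D3(BJ)/def2-SVP in the gas phase lies 24.7 kcal/mol below the minimum at the reactant end of the path; C7-C2 measures 1.58 Å (bond order 0.96), C9-B4 measures 2.50 Å (0.07). Mind you, the point at 97% of that stretch is not the path's end: its energy stands 9.2 kcal/mol above the minimum at the product end of the path. For the whole step you get a -33.9 kcal/mol reaction energy in electronic energy between the minima at the two ends of the path at B3LYP-D3(BJ)/def2-SVP in the gas phase.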